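`COc1c(C(C)=O)c2c(c([OH:4])[c:2]1[I:5])[C@H](Cl)[C@@H](OC)C(C)(C)O2.[Cu:1]<-1(<-[n]2ccc(cc2-c2cc(cc[n]12)C(C)(C)C)C(C)(C)C)[N:6]1CCCC1=[O:3]`

The groups bonded to Cu1 are the place to begin with your question on what this step costs: `COc1c(C(C)=O)c2c(c([OH:4])[c:2]1[I:5])[C@H](Cl)[C@@H](OC)C(C)(C)O2.[Cu:1]<-1(<-[n]2ccc(cc2-c2cc(cc[n]12)C(C)(C)C)C(C)(C)C)[N:6]1CCCC1=[O:3]>>[Cu:1]<-1(<-[n]2c(cc(cc2)C(C)(C)C)-c2[n]1ccc(c2)C(C)(C)C)([c:2]1c(c(c2OC(C)([C@H](OC)[C@@H](Cl)c2c1[OH:4])C)C(C)=O)OC)([N:6]1CCCC1=[O:3])[I:5]`. The ligands of Cu1 at the start include di-tert-butylbipyridine and a deprotonated pyrrolidinone. The pyrrolidinone is bonded through its nitrogen N6, and its carbonyl oxygen is O3. In kind, the step is an oxidative addition of an aryl halide to a neutral copper complex. By the drawing, Cu1-C2 and Cu1-I5 form while C2-I5 breaks. The ring carbons bonded to C2 carry a hydroxyl group, which holds H4, and a methoxy group, and the same benzene ring also bears an acetyl group. The energies and coordinates were taken from OrbMol v2 (a neural network potential). At the start the two molecules make up a single complex, and the aryl halide is not yet bound to Cu1 at the start, and its approach is part of the climb. Those are the partners the forecast had to judge.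

The forecaster saw the drawing, the kind of step, the method and a note on the starting form, but no number. It reasoned that the bipyridine and the anionic amidate both pushed electron density into the copper, with the amidate nitrogen N6 as the main donor that made insertion possible. The forecaster judged the arene a poor partner, crowded at C2 by its two ortho groups, rich in oxygen donors and helped only a little by the acetyl group. It reasoned that the hydrogen bond from H4 to O3 probably existed already in the starting minimum, where it would stabilise start and saddle point alike and do little for the barrier, though it might guide the approach. It expected a late saddle point, with Cu1-C2 nearly formed and C2-I5 stretched well beyond its normal length, as the step ran uphill. The forecaster judged the barrier high, given the strain, the electron-rich ring and a complexed reference. It also expected a crowded product lying clearly above the start, with only a small reverse barrier.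

How much does the climb cost, then? The complex was taken as a singlet throughout. OrbMol v2 approximates ωB97M-V/def2-TZVPD, and a small network taught at that level on like steps corrected the electronic energies. The electronic energies hold no zero-point energy. Values are gas-phase electronic energy, measured from the starting form. The step climbs over a 22.3 kcal/mol barrier. The barrier starts from one conformer and arrangement of the partners, and a lower one is not ruled out. The guess for the barrier, 29.0 kcal/mol, ended up 6.7 kcal/mol too high. Counted from the start, the final form is 20.0 kcal/mol higher. On end minus start the forecaster said 15.0 kcal/mol, which is 5.0 kcal/mol too low. That leaves 2.3 kcal/mol for the reverse step. One barrier of the step, forward or back, is near the error of the method.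

What does the saddle point itself look like? At the top of the barrier C2-I5 is 2.46 Å; it is 2.08 Å in the starting form and 2.99 Å in the final form. The guess for C2-I5 at the saddle, 2.42 Å, was 0.04 Å too short. Cu1-C2 is 2.03 Å at the top of the barrier and 1.91 Å in the final form. On Cu1-C2 in the transition state the forecaster said 2.02 Å, which is 0.01 Å too short. Cu1-I5 is 2.49 Å at the top of the barrier and 2.48 Å in the final form. The angle C2-Cu1-I5 runs from 65° at the top of the barrier to 85° in the final form. At the top of the barrier Cu1-N6 is 2.01 Å, in the final form 1.91 Å. At the end one nitrogen of the chelating ligand is held only loosely by Cu1. The distance H4···O3 is 1.5 Å in the starting form, 1.5 Å at the top of the barrier and 1.7 Å in the final form. The remaining steps of the cycle were not calculated.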